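`CC(C)C[C:4]([C:7](C)=[O:2])=[C:1]=[O:6].FC(F)(F)[CH:9]=[O:8]>>CC(C)C[C:4]1=[C:7](C)[O:2][C@@H:9](C(F)(F)F)[O:8][C:1]1=[O:6]`

`CC(C)C[C:4]([C:7](C)=[O:2])=[C:1]=[O:6].[CH2:9]=[O:8]>>CC(C)C[C:4]1=[C:7](C)[O:2][CH2:9][O:8][C:1]1=[O:6]`

Taken from left to right as drawn, each of the two reactions is a [4+2] cycloaddition of an alpha-oxoketene with a carbonyl compound to a 1,3-dioxin-4-one.

The single change between the two structures is one group on C9: the trifluoromethyl member has a trifluoromethyl group there, and the hydrogen member has a hydrogen atom in its place. On the left-hand side of both members stands the same alpha-oxoketene, in which C1 is the central carbon of the ketene unit, doubly bonded to C4 and to O6, and C7 carries the ketone oxygen O2. Beside it stands the carbonyl partner, with C9 doubly bonded to O8: trifluoroacetaldehyde in the trifluoromethyl member, formaldehyde in the hydrogen member. On the right-hand side of each member stands one molecule with a six-membered ring. That ring runs C1, O8, C9, O2, C7, C4 and closes on C1. Two bonds are new in both members: O2-C9 forms and C1-O8 forms. C9-O8 drops to a single bond. O2-C7 drops to a single bond, and C4-C1 drops to a single bond. C7-C4 rises to a double bond. The changed group stands directly on an atom whose bonds change. On the left-hand side that atom, C9, is the carbonyl carbon of the partner; on the right-hand side it is the ring carbon between O2 and O8. There, C9 of the trifluoromethyl member is drawn with a defined configuration, and C9 of the hydrogen member is a methylene carbon.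

The structures of reactants and products were optimised once, at B3LYP-D3(BJ)/def2-SVP, and both levels use them; lower means more negative or less positive, and a lower member is named only where the two differ by more than 1.0 kcal/mol; both reaction energies are defined alike: the difference between the separate, relaxed molecules of the two sides, with the left-hand side subtracted; neither the kind of energy nor the medium changes: each number is an electronic reaction energy in the gas phase.

The trifluoromethyl member's reaction energy at B3LYP-D3(BJ)/def2-SVP amounts to -37.3 kcal/mol, the hydrogen member's to -36.8 kcal/mol; the two differ by 0.5 kcal/mol: too close to call.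

At B3LYP-D3(BJ)/def2-TZVP, -27.3 kcal/mol is computed as the reaction energy of the trifluoromethyl member, -29.6 kcal/mol as that of the hydrogen member; the two differ by 2.3 kcal/mol, with the hydrogen member the lower.

The difference, the hydrogen member's reaction energy less the trifluoromethyl member's, is what a formal exchange would cost or give: the hydrogen member's reaction forwards together with the trifluoromethyl member's backwards.

The step from B3LYP-D3(BJ)/def2-SVP to B3LYP-D3(BJ)/def2-TZVP changes the reaction energy of the trifluoromethyl member by +10.0 kcal/mol and that of the hydrogen member by +7.2 kcal/mol: the difference goes from +0.5 kcal/mol to -2.3 kcal/mol, a change of 2.8 kcal/mol.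

For 828 counted pairs from 470 reactions of the class, the median sizes are 7.5 kcal/mol for the shift of a reaction energy and 0.5 kcal/mol for the change of a difference; in eight pairs out of ten the change stays at 1.0 kcal/mol or less; ranking is possible at B3LYP-D3(BJ)/def2-SVP for 555 pairs: at B3LYP-D3(BJ)/def2-TZVP the ranking comes out the same in 506, opposite in none, too close to call in 49; the pairs counted for the class include this pair.

For one more pair from the class, carry the difference at B3LYP-D3(BJ)/def2-SVP over unchanged; eight times out of ten the difference at B3LYP-D3(BJ)/def2-TZVP lies within 1.0 kcal/mol of that; in 506 of the 555 ranked pairs the lower member stays the same; for a single reaction energy the median shift is 7.5 kcal/mol: at least twice a difference's 0.5 kcal/mol; the 1.0 kcal/mol reflects how the differences scatter, not how accurate either level is.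

Held against that rule, this pair's difference changes by 2.8 kcal/mol, outside the rule's 1.0 kcal/mol; at B3LYP-D3(BJ)/def2-SVP no lower member can be named, while at B3LYP-D3(BJ)/def2-TZVP the hydrogen member lies lower.

How often such an estimate holds was counted on some computed cases of the class; for further cases it may hold less often.

On the same geometries the more reliable ωB97M-V/def2-TZVP gives reaction energies of -34.7 kcal/mol for the trifluoromethyl member and -36.0 kcal/mol for the hydrogen member.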